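`CCOC(=O)/[C:9]([CH3:4])=[CH:7]/[CH:1]=[O:3]`

How high is the barrier of the step below, and on which choices does the quoted number rest? C9 carries the methyl carbon C4 and the ethyl ester group and is double-bonded to C7. C7 is joined to C1, the aldehyde carbon, which is double-bonded to O3. The reaction as drawn is `CCOC(=O)/[C:9]([CH3:4])=[CH:7]/[CH:1]=[O:3]>>CCOC(=O)[C:9](=[CH2:4])/[CH:7]=[CH:1]\[OH:3]`. As drawn, from left to right, this step is a [1,5] sigmatropic shift of hydrogen from a methyl group, cis to the carbonyl group, to the oxygen of an enone or enal, giving a dienol. H4-O3 forms and H4-C4 breaks. C4-C9 rises to a double bond, and C7-C1 rises to a double bond. C9-C7 drops to a single bond, and C1-O3 drops to a single bond.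

The forecaster reasoned that the hydrogen must pass through a bent pair of partly broken and partly formed bonds. It mistook the bond to be cleaved for a plain methyl bond with little allylic weakening, when that bond is in fact allylic and markedly weakened. The forecaster concluded that the shift would be intrinsically costly. It reasoned that trading a carbonyl double bond and a carbon-hydrogen bond for a carbon-carbon double bond and an oxygen-hydrogen bond would be uphill. The forecaster thought that conjugation of the product diene with the ester would pay back part of that cost.

For the numbers that follow, unless something else is named, an energy here is an electronic energy at ωB97M-V/def2-TZVP on geometries from B3LYP-D3(BJ)/def2-SVP in the gas phase and a barrier is counted from the reactant at its lowest located minimum. The calculation gives a barrier of 30.9 kcal/mol above the reactant at its lowest located minimum, in electronic energy at ωB97M-V/def2-TZVP//B3LYP-D3(BJ)/def2-SVP in the gas phase. The blind forecast of 37.0 kcal/mol for the barrier in electronic energy above the reactant at its lowest located minimum at ωB97M-V/def2-TZVP//B3LYP-D3(BJ)/def2-SVP in the gas phase lies 6.1 kcal/mol over the calculated value.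

The reactant can be taken at its lowest located minimum or at the minimum that stands at the reactant end of the path. That second count gives a barrier of 30.9 kcal/mol above the minimum at the reactant end of the path, in electronic energy at ωB97M-V/def2-TZVP//B3LYP-D3(BJ)/def2-SVP in the gas phase.

Now the level of theory. One set of structures, the saddle point and the minima on both sides as optimised at B3LYP-D3(BJ)/def2-SVP, gives a barrier in electronic energy above the reactant at its lowest located minimum in the gas phase of 28.5 kcal/mol at B3LYP-D3(BJ)/def2-SVP, 32.4 kcal/mol at B3LYP/6-31G(d), 26.8 kcal/mol at PBE0-D3(BJ)/def2-SVP, 26.8 kcal/mol at PBE0-D3(BJ)/def2-TZVP and 30.9 kcal/mol at ωB97M-V/def2-TZVP. Taking the first of the shifts, set against B3LYP-D3(BJ)/def2-SVP, B3LYP/6-31G(d)//B3LYP-D3(BJ)/def2-SVP raises the barrier, counted from the reactant at its lowest located minimum, by 3.9 kcal/mol; both barriers are in electronic energy in the gas phase. For the next functional, set against B3LYP-D3(BJ)/def2-SVP, PBE0-D3(BJ)/def2-SVP//B3LYP-D3(BJ)/def2-SVP lowers the barrier, counted from the reactant at its lowest located minimum, by 1.7 kcal/mol; both barriers are in electronic energy in the gas phase. With the triple-zeta basis of that functional, set against B3LYP-D3(BJ)/def2-SVP, PBE0-D3(BJ)/def2-TZVP//B3LYP-D3(BJ)/def2-SVP lowers the barrier, counted from the reactant at its lowest located minimum, by 1.7 kcal/mol; both barriers are in electronic energy in the gas phase.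

The step leads to the dienol `C=C(/C=C\O)C(=O)OCC`. On the energy of this product: the blind forecast of 12.0 kcal/mol for the reaction energy in electronic energy between the reactant and the product, each at its lowest located minimum at ωB97M-V/def2-TZVP//B3LYP-D3(BJ)/def2-SVP in the gas phase lies 8.4 kcal/mol over the calculated value. The step has a reaction energy that comes to 3.6 kcal/mol between the reactant and the product, each at its lowest located minimum, in electronic energy at ωB97M-V/def2-TZVP//B3LYP-D3(BJ)/def2-SVP in the gas phase. Its path has a reaction energy that comes to 8.2 kcal/mol between the minima at the two ends of the path, in electronic energy at ωB97M-V/def2-TZVP//B3LYP-D3(BJ)/def2-SVP in the gas phase. The same path has a reaction energy that comes to 9.7 kcal/mol between the minima at the two ends of the path, in electronic energy at B3LYP-D3(BJ)/def2-SVP in the gas phase.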